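`C[C:9]1=[C:3](c2ccco2)[CH2:2][O:1][S@@:8](=O)[CH2:5]1>>C[C:9]([C:3](c1ccco1)=[CH2:2])=[CH2:5].O=[S:8]=[O:1]`

`COC(=O)[C:3]1=[C:9](C)[CH2:5][S@:8](=O)[O:1][CH2:2]1>>COC(=O)[C:3]([C:9](C)=[CH2:5])=[CH2:2].O=[S:8]=[O:1]`

The two reactions shown share their class: either one, taken from left to right as drawn, is a retro-hetero-Diels-Alder loss of sulfur dioxide from a sultine to a diene.

What stays the same in both reactions is the set of atoms that react. In the 2-furyl member and the methoxycarbonyl member alike, the left-hand side is a single molecule, a six-membered ring of C9, C3, C2, O1, S8 and C5, and the right-hand side holds two molecules, a diene and sulfur dioxide. The ring is open on the right-hand side: C5-S8 breaks and C2-O1 breaks. C5-C9 rises to a double bond, and C3-C2 rises to a double bond, which makes C5 and C2 the two methylene ends of the diene. C9-C3, the double bond of the ring, drops to a single bond. O1-S8 rises to a double bond. The one group that is changed stands on C3: a 2-furyl group in the 2-furyl member, a methoxycarbonyl group in the methoxycarbonyl member. On the left-hand side that group sits directly on an atom whose bonds change, a ring carbon next to C2, and on the right-hand side it sits on the same atom, now an inner carbon of the diene, bonded to C2 and C9.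

Lower means more negative or less positive, and a lower member is named only where the two differ by more than 1.0 kcal/mol; a reaction energy is, for both members, the difference between the separate, relaxed molecules of the two sides, left-hand side subtracted from right-hand side; the same structures, those optimised in the gas phase, are used in both media; the reaction energies compared are electronic ones, from the single level B3LYP-D3(BJ)/def2-SVP.

The 2-furyl member's reaction energy in the gas phase amounts to 18.0 kcal/mol, the methoxycarbonyl member's to 16.9 kcal/mol: a difference of 1.1 kcal/mol, and the methoxycarbonyl member lies lower.

In a conductor-like polarizable continuum model of toluene the 2-furyl member shows a reaction energy of 18.5 kcal/mol, the methoxycarbonyl member one of 17.3 kcal/mol; the methoxycarbonyl member's reaction energy is the lower of the two, by 1.2 kcal/mol.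

Subtracting the 2-furyl member's reaction energy from the methoxycarbonyl member's gives the energy of a formal exchange: the methoxycarbonyl member's reaction forwards, the 2-furyl member's backwards.

Between the gas phase and the conductor-like model of toluene the shifts in reaction energy are +0.5 kcal/mol for the 2-furyl member, +0.4 kcal/mol for the methoxycarbonyl member: the difference goes from -1.1 kcal/mol to -1.2 kcal/mol, a change of 0.1 kcal/mol.

The count for this class covers 306 pairs built from 266 reactions: 0.2 kcal/mol is the median size of a difference's change, 0.4 kcal/mol that of a reaction energy's shift; in eight pairs out of ten the change is 0.4 kcal/mol or less; a lower member can be named in the gas phase in 159 pairs: in the conductor-like model of toluene the same member is lower in 148, the other in none, and the call is too close in 11; this pair is one of the pairs counted for the class.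

Given a further pair from this class, no correction is applied: the difference in the gas phase is taken over in the conductor-like model of toluene, and eight times out of ten that misses by 0.4 kcal/mol or less; in 148 of the 159 ranked pairs the lower member stays the same; single reaction energies are shifted at least twice as much, 0.4 kcal/mol against 0.2 kcal/mol in the median; the 0.4 kcal/mol reflects how the differences scatter, not how accurate the continuum model is.

For this pair the rule is off by 0.1 kcal/mol, a miss within the 0.4 kcal/mol that covers eight pairs in ten; in the gas phase as in the conductor-like model of toluene, the lower reaction energy belongs to the methoxycarbonyl member.

How often such an estimate holds was counted on some computed cases of the class; for further cases it may hold less often.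

The def2-SVP basis is too small for the bonds of oxidised sulfur. The gas-phase reaction energies are better taken from ωB97M-V/def2-TZVP, which on the same geometries gives +10.7 kcal/mol for the 2-furyl member and +10.6 kcal/mol for the methoxycarbonyl member. By those values the two reaction energies are too close to rank. In toluene, by the same solvent shifts as above, they become +11.2 kcal/mol for the 2-furyl member and +11.0 kcal/mol for the methoxycarbonyl member, so there the two reaction energies are too close to rank.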